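In `Clc1ccc([C:3]#[N+:2][S-:8])cc1` the para-chlorophenyl ring sits on C3, C3 is triply bonded to N2, and N2 carries the terminal sulfur S8, drawn with the negative formal charge while N2 bears the positive one. The partner `c1csc([C:7]#[CH:1])c1` is a terminal alkyne: C7 bears a thiophene ring, attached through the ring carbon next to the ring sulfur, and C1 bears hydrogen. The two outer atoms of the sulfur-bearing molecule, C3 and S8, must bond to the two alkyne carbons, and N2 stays between them. Each outer atom can meet either alkyne carbon, and this gives a fork with two orientations. Both products hold a new five-membered ring with nitrogen and sulfur as neighbours.

On the substituted carbon at carbon path, `Clc1ccc([C:3]#[N+:2][S-:8])cc1.c1csc([C:7]#[CH:1])c1>>Clc1ccc(-[c:3]2[n:2][s:8][cH:1][c:7]2-c2cccs2)cc1`, C3-C7 and S8-C1 form. C3 and C7 then stand side by side in `Clc1ccc(-[c:3]2[n:2][s:8][cH:1][c:7]2-c2cccs2)cc1`, one with the chlorophenyl ring and the other with the thiophene ring, and C1 with its hydrogen is bonded to S8. On the substituted carbon at sulfur path, `Clc1ccc([C:3]#[N+:2][S-:8])cc1.c1csc([C:7]#[CH:1])c1>>Clc1ccc(-[c:3]2[n:2][s:8][c:7](-c3cccs3)[cH:1]2)cc1`, C3-C1 and S8-C7 form. In `Clc1ccc(-[c:3]2[cH:1][c:7](-c3cccs3)[s:8][n:2]2)cc1` the carbon with the thiophene ring, C7, is bonded to S8, and C1 with its hydrogen separates C7 from C3.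

From the structures alone the forecaster reasoned that S8 would be the soft nucleophilic end of the dipole and C3 the electrophilic end. It reasoned that the thiophene ring would polarise the alkyne and, mistakenly, that C7 would best accept nucleophilic character through conjugation with that ring; a ring that accepts charge makes the far carbon, C1, the better site for a nucleophile. The forecaster expected that S8 would pair with C7 and that C3 would bond to the unhindered C1. The forecaster thought that bonding C3 to C7 would put the two aryl rings in adjacent positions and twist them out of conjugation. It argued that placing the thiophene ring next to sulfur would keep the two rings apart. The forecaster judged that both effects would point the same way. It reasoned that the thiophene ring would be a weak acceptor of charge and that the alkyne would be weakly polarised. The forecaster expected that the substituted carbon at sulfur path would have the lower barrier, and it guessed a definite gap between the two.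

For the energies from here on, barriers are counted from the separated molecules; unless something else is named they are given in electronic energy, in the gas phase, at ωB97M-V/def2-TZVP//B3LYP-D3(BJ)/def2-SVP. The blind forecast that the substituted carbon at sulfur path would have the lower barrier does not hold: the barrier in electronic energy above the separated molecules at ωB97M-V/def2-TZVP//B3LYP-D3(BJ)/def2-SVP in the gas phase on the substituted carbon at sulfur path, 11.6 kcal/mol, is higher than that on the substituted carbon at carbon path, 9.7 kcal/mol. For the margin between the two paths, the blind forecast of 1.5 kcal/mol for the gap by which the substituted carbon at sulfur path would lie below the other, both barriers taken in electronic energy above the separated molecules at ωB97M-V/def2-TZVP//B3LYP-D3(BJ)/def2-SVP in the gas phase, came out 3.4 kcal/mol too large.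

The next question concerns the saddle points themselves, where each path has its two forming bonds. By bond order is meant the Wiberg bond order in the IAO basis, by charge the IAO charge, at B3LYP-D3(BJ)/def2-SVP. The transition state is early in both paths. Along the path that joins C3 to C7, C3-C7 has covered 17% of the way to its product bond order at the transition state of the substituted carbon at carbon path, and S8-C1 has covered 27% of the way to its product bond order. Along the path that joins C3 to C1, C3-C1 has covered 20% of the way to its product bond order at the transition state of the substituted carbon at sulfur path, and S8-C7 has covered 15% of the way to its product bond order.

The substituted carbon at carbon path is favoured over the substituted carbon at sulfur path, of the paths computed. In the calculation, the barrier in electronic energy above the separated molecules at ωB97M-V/def2-TZVP//B3LYP-D3(BJ)/def2-SVP in the gas phase of the substituted carbon at carbon path lies 1.9 kcal/mol below that of the substituted carbon at sulfur path. A second pair of barriers stands beside these: the barrier in electronic energy above the separated molecules at B3LYP-D3(BJ)/def2-SVP in the gas phase on the substituted carbon at sulfur path, 6.9 kcal/mol, is higher than that on the substituted carbon at carbon path, 5.6 kcal/mol. For the products, the reaction energy in electronic energy between the separate, relaxed molecules of the two sides at ωB97M-V/def2-TZVP//B3LYP-D3(BJ)/def2-SVP in the gas phase on the substituted carbon at sulfur path, -87.3 kcal/mol, is lower than that on the substituted carbon at carbon path, -86.1 kcal/mol.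

The charges at the two saddle points come next. The reacting atoms of the alkyne carry -0.09 e on C7 at the transition state of the substituted carbon at carbon path and -0.20 e on C1. The same two atoms carry -0.02 e on C7 at the transition state of the substituted carbon at sulfur path and -0.25 e on C1. At C3 of the chlorophenyl molecule, the charge on C3 at the transition state of the substituted carbon at sulfur path, 0.11 e, and that at the transition state of the substituted carbon at carbon path, 0.12 e, are about the same. At its sulfur atom, the charge on S8 at the transition state of the substituted carbon at carbon path, 0.09 e, is more positive than that at the transition state of the substituted carbon at sulfur path, 0.03 e. Does the charge on S8 at the transition state go along with the barrier?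

In this pair the lower barrier in electronic energy above the separated molecules at ωB97M-V/def2-TZVP//B3LYP-D3(BJ)/def2-SVP in the gas phase goes with the more positive charge on S8 at the transition state.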